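`C[C:1]([S:6][CH2:5][CH:7]=[CH2:2])=[CH2:3]`

A: Start with the ring of six reacting atoms: C1, S6, C5, C7, C2, C3. In `C[C:1]([S:6][CH2:5][CH:7]=[CH2:2])=[CH2:3]` five of its links already exist, and the open ends are C3 and C2.
B: Which bonds change, read from the drawing alone?
A: C3-C2 forms and S6-C5 breaks. C1-S6 rises to a double bond, and C5-C7 rises to a double bond. C3-C1 drops to a single bond, and C7-C2 drops to a single bond. The outcome is `C[C:1](=[S:6])[CH2:3][CH2:2][CH:7]=[CH2:5]`, a thioketone with a terminal alkene.
B: And the shape of that ring at the saddle point?
A: A chair, in the optimised structure.
B: Then the real question. How high is the barrier, and which of several possible numbers do you mean by that word?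
A: A convention comes before any number: barriers are counted from the reactant at its lowest located minimum; unless something else is named they are given in electronic energy, in the gas phase, at ωB97M-V/def2-TZVP//B3LYP-D3(BJ)/def2-SVP.
B: Good. The bare value, then?
A: The calculation finds a barrier of 26.1 kcal/mol in electronic energy above the reactant at its lowest located minimum at ωB97M-V/def2-TZVP//B3LYP-D3(BJ)/def2-SVP in the gas phase.
B: There is one molecule here and no partner. Does counting from the end of the path give another number?
A: From that starting point one obtains a barrier of 26.1 kcal/mol in electronic energy above the minimum at the reactant end of the path at ωB97M-V/def2-TZVP//B3LYP-D3(BJ)/def2-SVP in the gas phase.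
B: Now change the kind of energy. What does zero-point energy do?
A: With it included, the climb comes out as a barrier of 25.9 kcal/mol in electronic energy with zero-point energy above the reactant at its lowest located minimum at ωB97M-V/def2-TZVP//B3LYP-D3(BJ)/def2-SVP in the gas phase.
B: What comes next on the ladder, and how high is it?
A: The frequencies lead to a barrier of 25.3 kcal/mol in enthalpy above the reactant at its lowest located minimum at ωB97M-V/def2-TZVP//B3LYP-D3(BJ)/def2-SVP in the gas phase.
B: Say what that quantity is.
A: The enthalpy of activation is the difference in heat content between saddle point and reactant, thermal terms included.
B: And the step to free energy, with every mode taken as harmonic?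
A: On that point, going from electronic energy to free energy (harmonic, 1 atm) at B3LYP-D3(BJ)/def2-SVP in the gas phase moves the barrier, counted from the reactant at its lowest located minimum, by 0.9 kcal/mol, which counts as about the same.
B: Does the standard state matter for a single molecule rearranging?
A: At the other standard state the calculation has a barrier of 27.0 kcal/mol in free energy (harmonic, 1 M) above the reactant at its lowest located minimum at ωB97M-V/def2-TZVP//B3LYP-D3(BJ)/def2-SVP in the gas phase.
B: The chain carries soft modes. What remains when they are treated separately?
A: That treatment yields a barrier of 26.6 kcal/mol in free energy (low modes after Grimme, 1 atm) above the reactant at its lowest located minimum at ωB97M-V/def2-TZVP//B3LYP-D3(BJ)/def2-SVP in the gas phase.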